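`CC[C:4](=[C:2]=[O:8])[C:5](C)=[O:9].CS(=O)(=O)/[N:10]=[CH:3]/C>>CC[C:4]1=[C:5](C)[O:9][C@@H:3](C)[N:10](S(C)(=O)=O)[C:2]1=[O:8]`

`C[C:5](=[O:9])[C:4](CC#N)=[C:2]=[O:8].CS(=O)(=O)/[N:10]=[CH:3]/C>>CS(=O)(=O)[N:10]1[C:2](=[O:8])[C:4](CC#N)=[C:5](C)[O:9][C@@H:3]1C`

One class holds both reactions shown: taken from left to right as drawn, either one is a [4+2] cycloaddition of an alpha-oxoketene with an imine to a 2,3-dihydro-1,3-oxazin-4-one.

The two members differ in one group, the group on C4: an ethyl group in the ethyl member, a cyanomethyl group in the cyanomethyl member. On the left-hand side of each reaction stand two molecules. One is the alpha-oxoketene, in which C4 is doubly bonded to C2, C2 is doubly bonded to O8, and C4 also carries an acetyl group whose carbonyl unit consists of C5 and O9. The other is an imine, the same in both members, with a double bond between C3 and N10, a methyl group on C3 and a methylsulfonyl group on N10. On the right-hand side stands one molecule with a six-membered ring. Its ring atoms, in sequence, are O9, C3, N10, C2, C4 and C5. Two bonds form: O9-C3 and C2-N10. C3-N10, O9-C5 and C4-C2 each drop to a single bond, and C5-C4 rises to a double bond. The changed group stands on C4 on both sides, an atom whose bonds change. C4 is an end of neither new bond; it is directly bonded to C2, an end of C2-N10, and to C5, which is bonded to O9, an end of O9-C3. In both members a methylene carbon binds the group to C4. That carbon bears a methyl group in the ethyl member and a cyano group in the cyanomethyl member.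

Structures are not part of the comparison: reactants and products are those of B3LYP-D3(BJ)/def2-SVP, and so are the harmonic frequencies; the reaction energies compared come from the single level B3LYP-D3(BJ)/def2-SVP, for the gas phase; either member's reaction energy is a difference between the separate, relaxed molecules of the two sides: right-hand side less left-hand side; which member has the lower, that is the more negative, reaction energy is said only for differences above 1.0 kcal/mol; the zero-point-corrected energy of a molecule is its electronic energy together with what its harmonic vibrations hold at absolute zero.

The ethyl member has a reaction energy of -39.8 kcal/mol in electronic energy, the cyanomethyl member one of -42.4 kcal/mol; the two differ by 2.6 kcal/mol, with the cyanomethyl member the lower.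

Taken in the zero-point-corrected energy, the reaction energy is -34.6 kcal/mol in the ethyl member's case and -37.4 kcal/mol in the cyanomethyl member's: the cyanomethyl member is lower in reaction energy by 2.8 kcal/mol.

On paper, the cyanomethyl member's reaction forwards and the ethyl member's backwards add up to an exchange, whose energy is the cyanomethyl member's reaction energy less the ethyl member's.

Between electronic energy and the zero-point-corrected energy the shifts in reaction energy are +5.2 kcal/mol for the ethyl member, +5.0 kcal/mol for the cyanomethyl member; the difference reads -2.6 kcal/mol in electronic energy and -2.8 kcal/mol in the zero-point-corrected energy and so changes by 0.2 kcal/mol.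

Within the class (40 counted pairs from 35 reactions), by size, reaction energies shift by 5.2 kcal/mol in the median and differences change by 0.2 kcal/mol; eight in ten differences change by no more than 0.4 kcal/mol; a lower member is named in electronic energy in 29 pairs; in the zero-point-corrected energy that member stays lower in 29, gives way in none, and the call is too close in none; this pair is part of that count.

If a further pair from the class is to be judged, the difference in electronic energy serves as the estimate in the zero-point-corrected energy, to within 0.4 kcal/mol eight times out of ten; of the 29 ranked pairs the ranking survives in 29; for a single reaction energy the median shift is 5.2 kcal/mol, two times the difference's 0.2 kcal/mol or more; the 0.4 kcal/mol reflects how the differences scatter, not how accurate the harmonic treatment is.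

Held against that rule, this pair's difference changes by 0.2 kcal/mol, within the rule's 0.4 kcal/mol; in electronic energy as in the zero-point-corrected energy, the lower reaction energy belongs to the cyanomethyl member.

How often such an estimate holds was counted on some computed cases of the class; for further cases it may hold less often.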